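`CC(C)CC[C@:4]1([N:7](C)C)[N:9]=[N:3]1`

Two groups sit on C4 of the diazirine `CC(C)CC[C@:4]1([N:7](C)C)[N:9]=[N:3]1`: a dimethylamino group, bonded through N7, and a saturated chain of two methylene units capped by an isopropyl group. Drawn in full, with its labels, the reaction is `CC(C)CC[C@:4]1([N:7](C)C)[N:9]=[N:3]1>>CC(C)CC[C:4][N:7](C)C.[N:9]#[N:3]`. The step drawn here, read from left to right, is a loss of dinitrogen from a diazirine to a carbene. C4 belongs to a three-membered ring with N3 and N9, and a double bond joins N3 to N9. With the two ring nitrogens, the two groups give C4 four neighbours, none of them hydrogen. N7 carries two methyl groups and no hydrogen. Two bonds break in this step, C4-N9 and C4-N3, and the ring opens. N9-N3 rises to a triple bond, and this pair of atoms makes up the product `N#N`. The other product, the carbene `CC(C)CC[C:4][N:7](C)C`, has two neighbours on C4: N7 and the methylene carbon of the chain. Every atom in the reactant and in both products is drawn with no formal charge.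

Every barrier is taken from the reactant at its lowest located minimum; one level serves throughout, B3LYP-D3(BJ)/def2-SVP, and the energies are electronic; no structure was relaxed in a solvent model: each such model acts on the gas-phase geometries as they are. For this step a barrier of 15.9 kcal/mol in a conductor-like polarizable continuum model of acetonitrile stands beside one of 16.2 kcal/mol in the SMD (solvation model based on density) continuum model of acetonitrile, and the shift is +0.3 kcal/mol. In the class as counted, 105 steps, the shifts centre on a median of +0.6 kcal/mol, with eight of ten inside +0.1 kcal/mol to +1.0 kcal/mol; this step is one of the counted; it lies within that span. Turning to a further step of this class, add 0.6 kcal/mol to its barrier in the conductor-like model of acetonitrile to estimate the one in the SMD model of acetonitrile, plus or minus 0.5 kcal/mol, the farthest that the span runs from its median; the margin speaks of the shift alone and leaves open whether either model is right; the margin of this class is larger than half of its median shift (0.5 kcal/mol against 0.6 kcal/mol): in eight of ten counted steps the barrier shifts the same way, by +0.1 kcal/mol at one end and +1.0 kcal/mol at the other. Taking this step as the case, 15.9 kcal/mol plus 0.6 kcal/mol is 16.5 kcal/mol; computed in the SMD model of acetonitrile, the barrier is 16.2 kcal/mol; the gap, 0.3 kcal/mol, lies inside the margin; with nothing added the gap would be the same, 0.3 kcal/mol.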